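Put yourself in the forecaster's chair. It could see the structures, the bonds that change, the level and the medium, and it could see no number of the calculation. Here is the drawing it had: `C=C[N:3]=[N+:7]=[N-:8].COC[CH:4]=[C:5](C)C>>C=C[N:3]1[N:7]=[N:8][C@H:4](COC)[C:5]1(C)C`. As drawn, from left to right, this step is a 1,3-dipolar cycloaddition of an azide to an alkene. Partner A is `C=C[N:3]=[N+:7]=[N-:8]`, which bears N3, N7 and N8, and partner B is `COC[CH:4]=[C:5](C)C`, which bears C4 and C5.

What can you read off that drawing? N3 carries the vinyl group. C5 carries two methyl groups, and C4 carries the methoxymethyl group and one hydrogen. Two bonds form, N3-C5 and N8-C4, and they close a ring of five atoms: N3, N7, N8, C4 and C5. The drawing gives you the connections and stops there.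

So what did the forecaster make of it? It reasoned that three alkyl substituents would make partner B electron rich. The forecaster expected the filled pi orbital of partner B to feed the empty orbital of partner A, and it thought the largest lobe of that orbital would lie on N8. It reasoned that the two methyl groups on C5 would push electron density toward C4. That should make C4 the more nucleophilic carbon, and it judged C4 the more accessible end as well. The forecaster argued that the methyl groups on C5 and the vinyl group on N3 would keep N3-C5 long. It guessed one length for N8-C4 and a clearly greater one for N3-C5. The forecaster pictured both forming bonds as beyond covalent length yet clearly engaged, and it concluded that the transition state would be central.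

And the barrier? The forecaster thought the vinyl group on N3 would make it a little lower than for a simple alkyl azide. It expected the three substituents of partner B to exact a price in return, and from these two it guessed a value counted from the complex of the partners.

Now open the calculation and start with the geometry. The optimised structure has N3-C5 measuring 2.24 Å at the transition state. The forecast of 2.40 Å for N3-C5 turned out 0.16 Å too long. And N8-C4? Here the saddle point shows N8-C4 measuring 2.13 Å. The forecast of 2.10 Å for N8-C4 turned out 0.03 Å too short, which counts as a hit. Your yardstick for both is the pair N3-C5 measuring 1.49 Å at the product end of the path and N8-C4 measuring 1.48 Å.

Next question: how far have the bonds come? By bond order is meant the Wiberg bond order in the IAO basis, by charge the IAO charge, at B3LYP-D3(BJ)/def2-SVP. The forming bonds show an N3-C5 bond order of 0.26 at the transition state and an N8-C4 bond order of 0.36. N3-C5 stands at 28% of its change in bond order, and N8-C4 stands at 36% of its change in bond order. Now take the bonds that the two partners bring along. Inside partner A you find an N3-N7 bond order of 1.39 and an N7-N8 bond order of 2.08. Inside partner B you find a C5-C4 bond order of 1.49. Put the two forming bonds on one scale and ask where the saddle point stands. The two forming bonds have made 32% of their change in bond order on average. The blind forecast that the transition state would be central does not hold: this is an early transition state. Along the path the bonds change in one stage.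

Now the energies. Unless something else is named, an energy here is an enthalpy at ωB97M-V/def2-TZVP on geometries from B3LYP-D3(BJ)/def2-SVP in the gas phase and a barrier is counted from the complex of the two partners. What lies between the two ends of the path? The calculation records a -27.0 kcal/mol reaction energy in enthalpy between the minima at the two ends of the path at ωB97M-V/def2-TZVP//B3LYP-D3(BJ)/def2-SVP in the gas phase.

Then ask what the saddle point costs. Partner A demands 21.3 kcal/mol of electronic energy to distort partner A into its transition-state shape at B3LYP-D3(BJ)/def2-SVP in the gas phase. Partner B asks for 8.3 kcal/mol of electronic energy to distort partner B into its transition-state shape at B3LYP-D3(BJ)/def2-SVP in the gas phase. Pulling the other way you have an electronic interaction energy of -17.2 kcal/mol between the two distorted partners at the transition state at B3LYP-D3(BJ)/def2-SVP in the gas phase. The 21.3 kcal/mol of electronic energy to distort partner A, the 8.3 kcal/mol of electronic energy to distort partner B and the electronic interaction energy of -17.2 kcal/mol between them add up to the barrier of 12.4 kcal/mol in electronic energy above the separated molecules at B3LYP-D3(BJ)/def2-SVP in the gas phase.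

Last comes the height of the step itself. The calculation arrives at a barrier that comes to 22.5 kcal/mol in enthalpy above the complex of the two partners at ωB97M-V/def2-TZVP//B3LYP-D3(BJ)/def2-SVP in the gas phase. The blind forecast of 22.0 kcal/mol for the barrier in enthalpy above the complex of the two partners at ωB97M-V/def2-TZVP//B3LYP-D3(BJ)/def2-SVP in the gas phase turned out 0.5 kcal/mol too low, which counts as a hit.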